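The bonds that change stand in this drawing, `CO[C:4](=O)[C@:6]1(C)[CH:9]=[CH:7][C:5](OC)=[CH:2]1>>CO[C:4](=O)[C@H:9]1[C:6](C)=[CH:2][C:5](OC)=[CH:7]1`: C4-C6 breaks and C4-C9 forms. The ester carbon C4 starts on C6, the ring carbon that also carries the methyl group, and ends on C9, the neighbouring ring carbon. Around the ring, C9-C7 drops to a single bond, C6-C2 rises to a double bond, C5-C2 drops to a single bond and C7-C5 rises to a double bond. The methoxy group stays on C5 throughout.

As drawn, from left to right, this step is a [1,5]-sigmatropic shift of an acyl group around a cyclopentadiene ring.

We have one saddle point in front of us, and three questions to put to it. How high is it? How does its number move as we go from one kind of energy to the next? From which minimum do we count?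

Let us fix our terms before any number goes on the board: read every energy as electronic energy at ωB97M-V/def2-TZVP on geometries from B3LYP-D3(BJ)/def2-SVP in the gas phase unless the sentence names something else, and every barrier as measured from the reactant at its lowest located minimum.

We begin with the bare electronic energy, where the calculation finds a barrier of 32.7 kcal/mol at ωB97M-V/def2-TZVP//B3LYP-D3(BJ)/def2-SVP in the gas phase, in electronic energy, above the reactant at its lowest located minimum. With zero-point energy in the count, the step carries a barrier of 31.2 kcal/mol at ωB97M-V/def2-TZVP//B3LYP-D3(BJ)/def2-SVP in the gas phase, in electronic energy with zero-point energy, above the reactant at its lowest located minimum. The enthalpy of activation is the difference in enthalpy between the saddle point and the reactant, the heat taken up in reaching the saddle point at constant pressure. In enthalpy, the step carries a barrier of 31.1 kcal/mol at ωB97M-V/def2-TZVP//B3LYP-D3(BJ)/def2-SVP in the gas phase, in enthalpy, above the reactant at its lowest located minimum.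

Free energy is next, and the harmonic treatment yields a barrier of 31.8 kcal/mol at ωB97M-V/def2-TZVP//B3LYP-D3(BJ)/def2-SVP in the gas phase, in free energy (harmonic, 1 atm), above the reactant at its lowest located minimum. With the low modes treated after Grimme, the board shows a barrier of 31.4 kcal/mol at ωB97M-V/def2-TZVP//B3LYP-D3(BJ)/def2-SVP in the gas phase, in free energy (low modes after Grimme, 1 atm), above the reactant at its lowest located minimum. Now we turn to the standard state, where the harmonic treatment yields a barrier of 31.8 kcal/mol at ωB97M-V/def2-TZVP//B3LYP-D3(BJ)/def2-SVP in the gas phase, in free energy (harmonic, 1 M), above the reactant at its lowest located minimum. The Grimme treatment at that standard state yields a barrier of 31.4 kcal/mol at ωB97M-V/def2-TZVP//B3LYP-D3(BJ)/def2-SVP in the gas phase, in free energy (low modes after Grimme, 1 M), above the reactant at its lowest located minimum.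

The starting point is our last question. All the barriers so far count from the reactant at its lowest located minimum. The path itself has a minimum at its reactant end, a starting point of its own. Counted from there, the same saddle point shows a barrier of 28.3 kcal/mol at ωB97M-V/def2-TZVP//B3LYP-D3(BJ)/def2-SVP in the gas phase, in electronic energy, above the minimum at the reactant end of the path.

Where does the step lead? The ring ends as `CO[C:4](=O)[C@@H:9]1[CH:7]=[C:5](OC)[CH:2]=[C:6]1C`, with the ester group on C9 and the methyl group on C6. The step has a reaction energy of -7.0 kcal/mol at ωB97M-V/def2-TZVP//B3LYP-D3(BJ)/def2-SVP in the gas phase, in electronic energy, between the minima at the two ends of the path. The step also shows a reaction energy of -7.7 kcal/mol at B3LYP-D3(BJ)/def2-SVP in the gas phase, in electronic energy, between the minima at the two ends of the path.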